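`C=[N:3][CH:7](N)/[C:4](N)=[N:6]\C`

Two bonds have to be made, C4-N3 and C7-N6, and one has to be given up: C7-N3 breaks. In the reactant `C=[N:3][CH:7](N)/[C:4](N)=[N:6]\C` the nitrogen N3, which carries a methylene group through a double bond, is attached to C7. C7 also bears an amino group and is joined to C4. C4 holds a second amino group and a double bond to N6, and N6 carries a methyl group. In the product `C=[N:3][C:4]1(N)[N:6](C)[CH:7]1N` N3 is attached to C4, and N6 is attached to C7 as well as to C4, so C4, N6 and C7 make up a three-membered ring. C4-N6 drops to a single bond. The whole change is written `C=[N:3][CH:7](N)/[C:4](N)=[N:6]\C>>C=[N:3][C:4]1(N)[N:6](C)[CH:7]1N`. At the saddle point the reacting atoms N3, C4, N6 and C7 form a ring of four atoms.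

The saddle point and the minima on both sides of it were optimised at B3LYP-D3(BJ)/def2-SVP; the other levels enter as single points on these structures. How high is the barrier of this step, and by how much does the number differ when another level is applied to the same structures? A convention comes before any energy: barriers are counted from the minimum at the reactant end of the path; unless something else is named they are given in electronic energy, in the gas phase, at B3LYP-D3(BJ)/def2-SVP.

The shift is told ahead of the barriers themselves. For the level that stands apart from the geometry's own in both parts of its name, the calculation finds that going from B3LYP-D3(BJ)/def2-SVP to ωB97M-V/def2-TZVP//B3LYP-D3(BJ)/def2-SVP, in electronic energy in the gas phase, raises the barrier, counted from the minimum at the reactant end of the path, by 3.7 kcal/mol.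

The reaction energy is the second quantity of the step, and at the geometry's own level the two end points are separated by a reaction energy in electronic energy between the minima at the two ends of the path at B3LYP-D3(BJ)/def2-SVP in the gas phase that comes to 22.6 kcal/mol.

As for the barriers at all three levels, with the saddle point and the minima on both sides kept as optimised at B3LYP-D3(BJ)/def2-SVP, the barrier in electronic energy above the minimum at the reactant end of the path in the gas phase comes to 68.6 kcal/mol at B3LYP-D3(BJ)/def2-SVP, 69.7 kcal/mol at B3LYP/def2-SVP and 72.3 kcal/mol at ωB97M-V/def2-TZVP.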